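`CN(C)c1ccc(cc1)/C=C/C=C/C=[CH:5]/[C:1](=O)[N:8]1[CH2:3][CH2:6][CH2:7][CH2:2][CH2:4]1`

This molecule has a benzene ring and a piperidine ring, joined by an open chain of alternating double and single bonds that ends at the carbonyl carbon C1. `CN(C)c1ccc(cc1)/C=C/C=C/C=[CH:5]/[C:1](=O)[N:8]1[CH2:3][CH2:6][CH2:7][CH2:2][CH2:4]1` The benzene ring carries a dimethylamino group opposite the chain, and C1 is bonded to the ring nitrogen N8, which makes the piperidine an amide. The motion is a piperidine ring leaving its chair. The atoms on the move are C3-C6-C7-C2-C4-N8, the whole piperidine ring, with C3 and C4 as the carbons bonded to N8. OrbMol v2 (a neural network potential) yielded energies and coordinates.

The forecaster began at N8, an amide nitrogen tied to the carbonyl at C1, and took it to be nearly flat, which would soften the torsions about its bonds and spare some of the cost an all-carbon ring pays. The forecaster still pictured a path much like that of cyclohexane, through a half-chair-like top with the torsions around C6, C7 and C2 eclipsed, and placed the bulk of the barrier on those carbons. From that the forecaster judged the barrier a little below the cyclohexane value, with the flattened section probably lying next to N8. The forecaster also noted that the amide plane pinned C3 and C4 in the plane of the carbonyl, one syn to the oxygen and the other syn to C5, and reasoned that twisting would relieve only a little of that strain. The long chain and the aryl group were read as remote spectators that merely kept the amide resonance strong and N8 planar. Last, the forecaster placed the twist-boat a little below its cyclohexane counterpart, with fewer eclipsing and flagpole penalties around the flat nitrogen.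

Now to the calculation. The potential approximates ωB97M-V with def2-TZVPD. Here is what came out for this ring. Counting starts at the starting form, with gas-phase electronic energy. The path out of the chair crosses a barrier of 6.5 kcal/mol. The path was traced from a single starting conformer. The step ends 3.6 kcal/mol above its start, and from there the ring faces a return barrier of 2.9 kcal/mol. The two minima are a chair and a boat-like form. In the chair the ring's puckering amplitude is 0.56 Å, at the top of the barrier 0.61 Å, in the boat-like form 0.75 Å. The angle sum at N8 goes from about 360° in the chair to 360° at the top of the barrier and to about 360° in the boat-like form. The departure from flat about C1-N8 is about 0° at the top of the barrier. The step stops before the other chair, which was not calculated. Against the forecast, for the barrier the guess came to 10.0 kcal/mol, 3.5 kcal/mol too high. For end minus start the guess was 4.8 kcal/mol, 1.2 kcal/mol too high.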